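In `C/[CH:5]=[C:3](/N)[N:6](N)[C:1]#N>>C[CH:5]([C:1]#N)/[C:3](N)=[N:6]/N`, one bond has to be made, C5-C1, and one has to be broken, N6-C1. A class means here the same pattern of bonds that form, break or change their order, between the same elements; its members are steps of two public data sets, computed anew. The reactant is built on a chain of three carbon atoms: a methyl group, then C5, which carries one hydrogen, then C3, joined to C5 by a double bond. C3 carries two nitrogen substituents, an amino group and N6. N6 has three single bonds and no hydrogen: one to C3, one to the nitrogen of a second amino group and one to C1. C1 is the carbon of a cyano group, so in the reactant the cyano group is attached through its carbon to a nitrogen atom. The molecule is open-chain and neutral, and no atom in it carries a formal charge as drawn. C5 and N6 are not bonded to each other, but both are neighbours of C3, so the cyano group crosses C3 on its way from N6 to C5. The carbon-nitrogen triple bond of the cyano group is the same on both sides of the equation, as are the methyl group and the two amino groups. Between the three chain atoms the bonding is rearranged: C5-C3 drops to a single bond and C3-N6 rises to a double bond. At the saddle point, the reacting atoms C1, C5, C3 and N6 form a ring of four atoms. In the product, C5 is a saturated carbon bearing the cyano group beside its methyl group and its hydrogen, while C3 bears its amino group and a double bond to N6, which retains its own amino group. On geometries from B3LYP-D3(BJ)/def2-SVP throughout: electronic energies in the gas phase, with barriers from the minimum at the reactant end of the path. This step's barrier is 36.4 kcal/mol at B3LYP/def2-SVP and 36.7 kcal/mol at B3LYP-D3(BJ)/def2-SVP: it moves by +0.3 kcal/mol. Eight of ten of the 196 steps of its class computed alike show a move between -1.3 kcal/mol and +0.7 kcal/mol, with a median of -0.1 kcal/mol: this step lies inside that span. A small median move, -0.1 kcal/mol: what counts on a next step of this class computed alike is the allowance, 1.2 kcal/mol around the barrier at B3LYP/def2-SVP with the median added: it held in eight of ten or more of these steps. For this step the sum is 36.3 kcal/mol and the barrier at B3LYP-D3(BJ)/def2-SVP 36.7 kcal/mol: 0.4 kcal/mol apart, within the allowance; taken as it is, the barrier at B3LYP/def2-SVP misses that at B3LYP-D3(BJ)/def2-SVP by 0.3 kcal/mol; this step is one of the 196 steps counted.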